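`COc1cccc(/[CH:1]=[N+:8](/C)[O-:2])c1.N#C[C:6]#[C:9]C#N`

This case turns on a ring of five atoms: C1, N8 and O2 from one reactant, C6 and C9 from the other. The reaction as drawn is `COc1cccc(/[CH:1]=[N+:8](/C)[O-:2])c1.N#C[C:6]#[C:9]C#N>>COc1cccc([C@H:1]2[N:8](C)[O:2][C:9](C#N)=[C:6]2C#N)c1`.

As drawn, from left to right, this step is a 1,3-dipolar cycloaddition of a nitrone to an alkyne.

One reactant, `COc1cccc(/[CH:1]=[N+:8](/C)[O-:2])c1`, has C1 carrying one hydrogen and a benzene ring with a methoxy group, and C1 is doubly bonded to N8. N8 carries a methyl group and a formal positive charge, and it is singly bonded to O2, which carries a formal negative charge. The other reactant, `N#C[C:6]#[C:9]C#N`, has C6 and C9 joined by a triple bond, and each of these two atoms carries one cyano group. In the product, `COc1cccc([C@@H:1]2[C:6](C#N)=[C:9](C#N)[O:2][N:8]2C)c1`, C1 is joined to C6 and O2 is joined to C9, so a ring closes. Two bonds form, C1-C6 and O2-C9. C1-N8 drops to a single bond. C6 and C9 stay bonded to each other, are drawn with a double bond in the product, and each keeps its cyano group. C1 keeps its hydrogen and the benzene ring, N8 keeps its methyl group, and neither N8 nor O2 carries a formal charge as drawn.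

Two conventions apply from here on. Energies are given in electronic energy at B3LYP-D3(BJ)/def2-SVP in the gas phase and a barrier is counted from the complex of the two partners, unless something else is named. By bond order is meant the Wiberg bond order in the IAO basis, by charge the IAO charge.

The pairs of atoms to watch along the path are C1 with C6 and O2 with C9. In the calculation, once 23% of the stretch of the path in which the bonds change lies behind, the electronic energy at B3LYP-D3(BJ)/def2-SVP in the gas phase has come to 10.4 kcal/mol above the complex of the two partners; C1-C6 measures 2.58 Å (bond order 0.10), O2-C9 measures 2.16 Å (0.19).

Where does the transition state lie? 47% of the stretch of the path in which the bonds change lies before the transition state. What do C1-C6 and O2-C9 measure there? Once 47% of the stretch of the path in which the bonds change lies behind, the electronic energy at B3LYP-D3(BJ)/def2-SVP in the gas phase has come to 14.1 kcal/mol above the complex of the two partners; C1-C6 measures 2.29 Å (bond order 0.27), O2-C9 measures 1.89 Å (0.43). How far have the two forming bonds come at that point? At the transition state the two forming bonds stand, on average, at 33% of their change in bond order; under 40% counts as early and over 60% as late, so it is early; the per cent of the stretch measures something else, the place on the way.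

How high does this saddle point stand? The calculation gives a barrier of 14.1 kcal/mol at B3LYP-D3(BJ)/def2-SVP in the gas phase, in electronic energy, above the complex of the two partners. Beside it stands a barrier of 13.2 kcal/mol at ωB97M-V/def2-TZVP//B3LYP-D3(BJ)/def2-SVP in the gas phase, in electronic energy, above the complex of the two partners. The path runs in one stage.

The same two pairs, C1 with C6 and O2 with C9, are the ones to read at the next point. On the computed path, once 76% of the stretch of the path in which the bonds change lies behind, the electronic energy at B3LYP-D3(BJ)/def2-SVP in the gas phase has come to 0.4 kcal/mol above the complex of the two partners; C1-C6 measures 1.95 Å (bond order 0.64), O2-C9 measures 1.54 Å (0.86). The point at 76% of that stretch is not the path's end: its energy stands 30.9 kcal/mol above the minimum at the product end of the path. Over the whole step the calculation finds a -30.5 kcal/mol reaction energy at B3LYP-D3(BJ)/def2-SVP in the gas phase, in electronic energy, between the minima at the two ends of the path. For steps much like this one the more reliable ωB97M-V/def2-TZVP puts the reaction energy about 10 kcal/mol lower than B3LYP-D3(BJ)/def2-SVP does, which would make it about -40 kcal/mol for this step.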